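`CC(C)/[CH:4]=[S+:6]/[O-:1].C/[CH:3]=[CH:5]/OC(F)(F)F>>CC(C)[C@@H:4]1[S:6][O:1][C@@H:3](C)[C@@H:5]1OC(F)(F)F`

`CC(C)/[CH:4]=[S+:6]/[O-:1].C/[CH:3]=[CH:5]/C(F)(F)F>>CC(C)[C@H:4]1[S:6][O:1][C@H:3](C)[C@H:5]1C(F)(F)F`

Each of the two reactions drawn here, read from left to right, is a 1,3-dipolar cycloaddition of a sulfine (a thiocarbonyl oxide) to an alkene.

What stays the same in the trifluoromethoxy member and the trifluoromethyl member is the sulfine `CC(C)/[CH:4]=[S+:6]/[O-:1]`: an isopropyl group stands on C4, C4 is double-bonded to S6, and S6 carries O1. As drawn, S6 bears a formal positive charge and O1 a formal negative one. The partner in each case is an alkene whose double bond joins C3 and C5, with a methyl group on C3. The reacting atoms are also the same. Two bonds form, C4-C5 and O1-C3, and no bond breaks as drawn. C4-S6 drops to a single bond, and so does C5-C3. The one group changed stands on C5: the trifluoromethoxy member has a trifluoromethoxy group there, attached through its oxygen atom, and the trifluoromethyl member has a trifluoromethyl group, attached through its carbon atom. That group sits directly on an atom that gains a bond. Each product is a saturated ring of five atoms, in the sequence C4, S6, O1, C3, C5, bearing the isopropyl group on C4, the methyl group on C3 and the varied group on C5.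

The level B3LYP-D3(BJ)/def2-SVP and the gas phase hold for every barrier here; the zero of both barriers is the separated molecules; two barriers that lie 1.0 kcal/mol or less apart count as too close to call; both kinds of energy are asked on one set of geometries, optimised at B3LYP-D3(BJ)/def2-SVP, with the harmonic frequencies from there; for the free energies every molecule counts as an ideal gas at 1 atm and 298.15 K; from two separated molecules a barrier in free energy also counts the free motion that is lost when the two move as one at the saddle point, which the electronic energy leaves out.

In electronic energy the calculation gives 7.8 kcal/mol for the trifluoromethoxy member and 5.5 kcal/mol for the trifluoromethyl member, a gap of 2.3 kcal/mol with the trifluoromethyl member as the lower.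

In free energy one finds a barrier of 22.6 kcal/mol for the trifluoromethoxy member and of 20.9 kcal/mol for the trifluoromethyl member: the two lie 1.7 kcal/mol apart, and the trifluoromethyl member has the lower barrier.

The barriers move by +14.8 kcal/mol for the trifluoromethoxy member and by +15.4 kcal/mol for the trifluoromethyl member between electronic energy and free energy; with its sign, as the trifluoromethyl member's barrier less the trifluoromethoxy member's, the gap reads -2.3 kcal/mol and then -1.7 kcal/mol: a move of 0.6 kcal/mol.

Across 436 counted pairs of 356 reactions in this class, 14.8 kcal/mol is the median size of a barrier's move and 0.4 kcal/mol that of a gap's; eight of ten gaps move by 0.8 kcal/mol or less; where the gap is called in electronic energy, in 297 pairs, the order holds in free energy in 245, turns in none and is too close to call in 52; this pair is one of those counted.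

As for a further pair of this class, the gap in free energy is estimated as the gap in electronic energy, plus or minus 0.8 kcal/mol in eight cases of ten; a barrier by itself moves by 14.8 kcal/mol in the median, at least twice as far as a gap (0.4 kcal/mol); what is counted is how the change of the kind of energy carries through a pair, not the error of the harmonic treatment.

Worked on this pair: a move of 0.6 kcal/mol, within the 0.8 kcal/mol that eight of ten keep; the order of the two holds, with the trifluoromethyl member the lower in electronic energy as in free energy.

How often such an estimate holds was counted on some computed cases of the class; for further cases it may hold less often.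

The def2-SVP basis is too small for the bonds of oxidised sulfur. B3LYP-D3(BJ)/def2-SVP puts the electronic barriers too low: on the same geometries ωB97M-V/def2-TZVP gives 19.4 kcal/mol for the trifluoromethoxy member and 17.9 kcal/mol for the trifluoromethyl member.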